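Here is the step for today, class: `C/[N:3]=[CH:9]/[CH:1]=[C:4](/C(=O)C(F)(F)F)[CH3:8]>>C[NH:3]/[CH:9]=[CH:1]\[C:4](C(=O)C(F)(F)F)=[CH2:8]`.

The forecaster thought at once of a hydrogen moving along the chain from the methyl carbon C8 to the imine nitrogen N3. What can you read along that chain? C8 is attached to C4, C4 is doubly bonded to C1, C1 is joined to C9, and C9 is doubly bonded to N3. On the product side, the former H8 is bonded to N3 and C8 is a methylene end on C4. C8-C4 and C1-C9 rise to double bonds, while C4-C1 and C9-N3 drop to single bonds. The step drawn here, read from left to right, is a [1,5] sigmatropic shift of hydrogen from a methyl group, cis to the imine carbon and facing the lone pair of nitrogen, to the nitrogen of a 1-azadiene, giving a dienamine.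

How high should the climb be? The forecaster reasoned that the nitrogen end and the electron-poor carbonyl would polarize the transition state and ease the shift compared with an all-carbon case. It argued that bending the chain into a ring-like shape would still have to be paid for. The forecaster reasoned that partly breaking a strong carbon-hydrogen bond would have to be paid for as well.

And where should the hydrogen be at the top? The forecaster pictured H8 roughly midway between C8 and N3, with both bonds stretched. It assumed a nitrogen-hydrogen bond to be intrinsically shorter than a carbon-hydrogen bond. The forming bond should therefore be only slightly the longer of the two. The forecaster judged the transition state central since both bonds would be stretched comparably.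

Now to the calculation. The level is ωB97M-V/def2-TZVP//B3LYP-D3(BJ)/def2-SVP in the gas phase, the energies are given in free energy (harmonic, 1 M) and a barrier is counted from the reactant at its lowest located minimum, unless something else is named. How high is the climb, then? The calculation gives a 28.4 kcal/mol barrier in free energy (harmonic, 1 M) above the reactant at its lowest located minimum at ωB97M-V/def2-TZVP//B3LYP-D3(BJ)/def2-SVP in the gas phase. The blind forecast of 28.0 kcal/mol for the barrier in free energy (harmonic, 1 M) above the reactant at its lowest located minimum at ωB97M-V/def2-TZVP//B3LYP-D3(BJ)/def2-SVP in the gas phase turned out 0.4 kcal/mol too low, which counts as a hit.

What does the path look like between its two ends? The path has a single stage. Take the carbon side of the hydrogen's journey. The reactant holds H8 on C8, with an H8-C8 distance of 1.10 Å at the reactant end of the path. The saddle point shows an H8-C8 distance of 1.40 Å at the transition state. The forecast of 1.36 Å for H8-C8 turned out 0.04 Å too short, which counts as a hit.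

Over on nitrogen, the calculation has an H8-N3 distance of 1.02 Å at the product end of the path and an H8-N3 distance of 1.31 Å at the transition state. The forecast of 1.38 Å for H8-N3 turned out 0.07 Å too long, which counts as a hit. But the guess that the forming bond would be slightly the longer of the two does not hold: H8-N3 is shorter than H8-C8 at the transition state.

Lengths are one measure, and you also want to know how far each bond has come. The charges are IAO charges and the bond orders are of Wiberg's kind, in the IAO basis, at B3LYP-D3(BJ)/def2-SVP. At the saddle point you find H8-N3 with a bond order of 0.45 at the transition state and H8-C8 with a bond order of 0.43. What about the chain underneath the hydrogen? One pair of its bonds shows C8-C4 with a bond order of 1.31 and C1-C9 with a bond order of 1.33. The other pair shows C4-C1 with a bond order of 1.42 and C9-N3 with a bond order of 1.55.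

Put those orders on a scale from reactant to product. H8-N3 has covered 51% of the way to its product bond order, and H8-C8 has covered 54% of the way to its product bond order. H8-C8 and H8-N3 are about equally far along at the transition state, and the optimised structure has a synchronicity of 0.97 at the transition state. On average the two forming and breaking bonds stand at 53% of their change in bond order at the transition state. The blind forecast that the transition state would be central holds: the saddle point is central.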